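`C/[N:4]=[C:5](/C)[CH:3](O)[C:9](C)=O`

Notes to self on the acyl shift. Bonds to track: N4-C9 forms and C9-C3 breaks. Alongside these, N4-C5 drops to a single bond and C5-C3 rises to a double bond, as the drawn structures show. The whole reaction with labels is `C/[N:4]=[C:5](/C)[CH:3](O)[C:9](C)=O>>C[N:4]([C:9](C)=O)/[C:5](C)=[CH:3]\O`.

Reading the reactant `C/[N:4]=[C:5](/C)[CH:3](O)[C:9](C)=O`: N4 is the imine nitrogen and carries a methyl group. C5 is the imine carbon, also with a methyl group. C3 is the next carbon along, bearing the hydroxyl group, and C9 is the carbonyl carbon of the acetyl group hanging on C3. In the product `C[N:4]([C:9](C)=O)/[C:5](C)=[CH:3]\O` that acetyl group stands on N4, which is now an amide nitrogen, and C3 has become the hydroxyl-bearing end of a carbon-carbon double bond. So the acetyl carbon travels from C3 to N4 across C5. The reacting atoms N4, C5, C3 and C9 form a ring of four atoms at the transition state.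

Questions to carry along the path. How high is the barrier? Where on the path does the transition state lie? Does the acetyl carbon let go of C3 and take hold of N4 at once, or one after the other?

Two conventions, so that I do not mix things up when I come back to this. On bond orders, by bond order is meant the Wiberg bond order in the IAO basis. On energies, what follows is electronic energy at B3LYP-D3(BJ)/def2-SVP in the gas phase wherever nothing else is named, with each barrier counted from the minimum at the reactant end of the path.

Starting from the reactant end, the thing to watch is C9 and its two distances, the one to the carbon it is attached to and the one to the nitrogen it is heading for. In the calculation, at 24% of the stretch of the path in which the bonds change the electronic energy at B3LYP-D3(BJ)/def2-SVP in the gas phase is 50.0 kcal/mol above the minimum at the reactant end of the path, with N4-C9 at 2.36 Å (bond order 0.17), C9-C3 at 1.99 Å (0.54).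

Next, the top of the path. For its location, the transition state comes at 37% of the stretch of the path in which the bonds change. The computed profile has a barrier in electronic energy above the minimum at the reactant end of the path at B3LYP-D3(BJ)/def2-SVP in the gas phase that comes to 58.0 kcal/mol. A single-point check on the same geometries yields a barrier in electronic energy above the minimum at the reactant end of the path at ωB97M-V/def2-TZVP//B3LYP-D3(BJ)/def2-SVP in the gas phase that comes to 63.1 kcal/mol.

Past the top, look at the same two contacts of C9 again, now on the product side, and check where the acetyl carbon is attached. Here at 74% of the stretch of the path in which the bonds change the electronic energy at B3LYP-D3(BJ)/def2-SVP in the gas phase is 19.9 kcal/mol above the minimum at the reactant end of the path, with N4-C9 at 1.45 Å (bond order 0.98), C9-C3 at 2.52 Å (0.05).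

That leaves the question of sequence for the two bonds at C9. As for that, along the path C9-C3 changes before N4-C9.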